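`C[CH2:8][O:7][C:4](O)(O)[NH2:5]`

Three bonds have to break and one has to form: C8-H8 breaks, N5-H5 breaks, C4-O7 breaks, and H5-H8 forms. That is the whole step as drawn, `C[CH2:8][O:7][C:4](O)(O)[NH2:5]>>O[C:4](O)=[NH:5].C[CH:8]=[O:7].[H][H]`. The starting material `C[CH2:8][O:7][C:4]([NH2:5])(O)O` carries an ethoxy group, an amino group and two hydroxy groups on the one carbon C4. O7 links C4 to C8, and C8 holds H8. N5 sits on C4 and holds H5. When the two hydrogens leave as `[H][H]`, the molecule splits at O7. C8-O7 rises to a double bond and gives `C[CH:8]=[O:7]`. C4-N5 rises to a double bond and gives `[NH:5]=[C:4](O)O`. Counting round the reacting atoms, H8, C8, O7, C4, N5 and H5, the saddle point has a ring of six atoms.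

What a bench chemist wants from the calculation is plain. How high is the climb to that saddle point? And how much does the answer move when the same structures are handed to another level of theory? First the convention: barriers are counted from the minimum at the reactant end of the path; unless something else is named they are given in electronic energy, in the gas phase, at B3LYP-D3(BJ)/def2-SVP. The saddle point and the minima on both sides were optimised at that level, and every other level is a single point on those structures.

For the climb, the calculation gives a barrier of 57.8 kcal/mol in electronic energy above the minimum at the reactant end of the path at B3LYP-D3(BJ)/def2-SVP in the gas phase. Leaving the dispersion term out, it gives a barrier of 59.2 kcal/mol in electronic energy above the minimum at the reactant end of the path at B3LYP/def2-SVP//B3LYP-D3(BJ)/def2-SVP in the gas phase. The third level gives a barrier of 68.8 kcal/mol in electronic energy above the minimum at the reactant end of the path at M06-2X/def2-TZVP//B3LYP-D3(BJ)/def2-SVP in the gas phase.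

Where do the three fragments end up against the starting material? In the same order of levels, the calculation gives a reaction energy of 20.7 kcal/mol in electronic energy between the minima at the two ends of the path at B3LYP-D3(BJ)/def2-SVP in the gas phase. Next comes a reaction energy of 18.8 kcal/mol in electronic energy between the minima at the two ends of the path at B3LYP/def2-SVP//B3LYP-D3(BJ)/def2-SVP in the gas phase. The third level gives a reaction energy of 26.8 kcal/mol in electronic energy between the minima at the two ends of the path at M06-2X/def2-TZVP//B3LYP-D3(BJ)/def2-SVP in the gas phase.

Now the shifts in the barrier against the level of the geometry. According to the calculation, at B3LYP-D3(BJ)/def2-SVP, in electronic energy, the D3(BJ) dispersion term lowers the barrier, counted from the minimum at the reactant end of the path, by 1.4 kcal/mol. For the third level, the calculation finds that, set against B3LYP-D3(BJ)/def2-SVP, M06-2X/def2-TZVP//B3LYP-D3(BJ)/def2-SVP raises the barrier, counted from the minimum at the reactant end of the path, by 11.0 kcal/mol, both in electronic energy in the gas phase.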